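On seeing the structures, the forecaster thought of a cycloaddition in which a three-atom unit adds across an alkene. In the drawing, partner A is `[CH2:5]=[N+:9](C)[N-:1]C(C)=O`, which bears N1, C5 and N9, and partner B is `[CH2:4]=[CH:8][Se]C`, which bears C4 and C8. In partner A the atom N1 carries a formal negative charge and an acetyl group, N9 carries a formal positive charge and a methyl group, and C5 is a methylene end drawn with a double bond to N9. In partner B the methylselanyl group stands on C8, and C4 is the methylene end of the double bond. Two bonds form, C5-C4 and N1-C8, so a five-membered ring closes, as drawn in the product `C[Se][C@H]1CCN(C)N1C(C)=O`.

Which end would react more readily? The forecaster reasoned that the acetyl group pulls electron density away from the anionic nitrogen, so that the carbon end of partner A should be its most electrophilic site. It reasoned that selenium gives lone-pair density into the double bond, so that the unsubstituted alkene carbon should be the nucleophilic end. From this pairing the forecaster expected the carbon-carbon contact to be the shorter of the two at the saddle point, and it expected the nitrogen-carbon contact to stay longer.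

How high would the climb be, and where would the saddle point lie? The forecaster argued that a reactive dipole and an alkene of complementary character should meet without great cost, counted from the complex of the two. With both new contacts expected to be long against their final values, the forecaster judged that the saddle point would come early on the path.

Now to the optimised geometry, taken in its exo shape. The carbon-carbon contact comes first in the telling: the saddle point has C5-C4 measuring 2.13 Å at the transition state, against C5-C4 measuring 1.53 Å at the product end of the path. The blind forecast of 2.15 Å for C5-C4 at the transition state is 0.02 Å longer than the calculated value and counts as a hit.

The other contact is the one to the acylated nitrogen. Here the structure shows N1-C8 measuring 2.45 Å, and the ring ends with N1-C8 measuring 1.44 Å at the product end of the path. For this second distance, the blind forecast of 2.50 Å for N1-C8 at the transition state is 0.05 Å longer than the calculated value and counts as a hit.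

What does the motion across the saddle point look like? The structure has a single imaginary frequency of 316i cm-1, and within that mode C5-C4 makes up 84% of the stretching of the two forming bonds in the imaginary mode.

How far have the bonds come? A convention is needed: bond orders are Wiberg bond orders in the IAO basis and charges are IAO charges, at B3LYP-D3(BJ)/def2-SVP. By that count, C5-C4 has covered 40% of the way to its product bond order at the transition state, and N1-C8 has covered 20% of the way to its product bond order. The two remaining bonds that change can be followed in the same way: the calculation finds a C5-N9 bond order of 1.38 and a C4-C8 bond order of 1.54. As a single figure for both new bonds, on average the two forming bonds stand at 30% of their change in bond order. On the position along the path, the blind forecast that the transition state would be early holds: this is an early transition state.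

Which way does charge move between the two molecules? At the saddle point partner B has given up 0.07 e of charge at the transition state.

What remains is the energy. For what comes next, energies are given in electronic energy with zero-point energy at ωB97M-V/def2-TZVP//B3LYP-D3(BJ)/def2-SVP in the gas phase, unless something else is named, and a barrier is counted from the complex of the two partners. Bending the two molecules has its price, and the 14.9 kcal/mol of electronic energy to distort partner A, the 6.0 kcal/mol of electronic energy to distort partner B and the electronic interaction energy of -14.5 kcal/mol between them add up to the barrier of 6.4 kcal/mol in electronic energy above the separated molecules at B3LYP-D3(BJ)/def2-SVP in the gas phase. The ring closure itself comes out with a -38.8 kcal/mol reaction energy in electronic energy with zero-point energy between the minima at the two ends of the path at ωB97M-V/def2-TZVP//B3LYP-D3(BJ)/def2-SVP in the gas phase. The climb from the complex to the saddle point is a barrier of 15.1 kcal/mol in electronic energy with zero-point energy above the complex of the two partners at ωB97M-V/def2-TZVP//B3LYP-D3(BJ)/def2-SVP in the gas phase. Set against that figure, the blind forecast of 12.5 kcal/mol for the barrier in electronic energy with zero-point energy above the complex of the two partners at ωB97M-V/def2-TZVP//B3LYP-D3(BJ)/def2-SVP in the gas phase lies 2.6 kcal/mol under the calculated value.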